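Two bonds have to be made in `[F:9][C:8][F:1].N#CC[C:5]#[C:3]C(F)(F)F>>N#CC[C:5]1=[C:3](C(F)(F)F)[C@@:8]1([F:9])[F:1]`: C8-C5 and C8-C3, and no bond is drawn as breaking.

As drawn, from left to right, this step is an addition of a singlet carbene to an alkyne (a cyclopropene forms).

What are the two molecules? The carbene is a single carbon, C8, bonded to F9 and F1 and to no other atom. The alkyne is an open chain in which C5 and C3 are joined by the triple bond.

What sits at the reacting atoms? C5 carries a methylene group, and that methylene carries the cyano group. C3 carries the trifluoromethyl group. Neither alkyne carbon bears a hydrogen.

Where do the new bonds run? Both start at C8, and they end on the two carbons of the triple bond, one on each.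

What is new in the product? A three-membered ring of C8, C5 and C3 has closed. C5-C3 drops from a triple bond to a double bond inside that ring, and C8 now has four single bonds: two to fluorine and two to ring carbons.

Barriers from the separated molecules, in electronic energy, in the gas phase, on geometries optimised at B3LYP-D3(BJ)/def2-SVP. From B3LYP-D3(BJ)/def2-SVP to B3LYP-D3(BJ)/def2-TZVP this step's barrier goes from 4.1 kcal/mol to 7.3 kcal/mol: by +3.2 kcal/mol. The 82 steps of its class computed alike show +2.9 kcal/mol in the median for that change, eight of ten between +2.0 kcal/mol and +3.5 kcal/mol: this step lies inside that span. For a next step computed alike expect the barrier at B3LYP-D3(BJ)/def2-TZVP within 0.9 kcal/mol of its barrier at B3LYP-D3(BJ)/def2-SVP plus the class's median: the sum lay that near in eight of ten or more of the steps counted. With nothing added this step's barriers at B3LYP-D3(BJ)/def2-SVP and at B3LYP-D3(BJ)/def2-TZVP lie 3.2 kcal/mol apart; with the median added the sum reads 7.0 kcal/mol and misses by 0.3 kcal/mol: within the allowance. This step is one of the 82 steps counted.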